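The forecaster thought of the diazo carbon as the nucleophilic end of the dipole on seeing this drawing: `CC[CH:6]=[N+:1]=[N-:5].CN(C)C(=O)C[C:7]#[CH:3]>>CC[C@H:6]1[N:1]=[N:5][C:7](CC(=O)N(C)C)=[CH:3]1`. The step drawn here, read from left to right, is a 1,3-dipolar cycloaddition of a diazo compound to an alkyne. Partner A is `CC[CH:6]=[N+:1]=[N-:5]`, which bears N1, N5 and C6, and partner B is `[CH:3]#[C:7]CC(=O)N(C)C`, which bears C3 and C7.

Read from the drawing, C6 carries an ethyl group, C3 is the terminal alkyne carbon, and C7 carries the methylene group of the dimethylamide side chain. Two bonds form, C6-C3 and N5-C7, and the product holds a ring of five atoms. C3-C7 is a triple bond on the left and a double bond on the right, and C6-N1 drops to a single bond.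

The forecaster judged the alkyl group on C6 to be a modest help to that nucleophile. The forecaster assumed that the alkyne would be unactivated, with a side chain that should pull on electrons only weakly. Assembling two molecules into one cyclic transition state should cost entropy, and that cost would weigh on the free-energy barrier. With so plain an alkyne, the barrier was expected to be on the high side.

The forecaster reasoned that C6 should favour C3, since C3 should be the open end of the alkyne and should hold the larger share of its lowest empty orbital. It reasoned that C6-C3 would be the tighter contact at the transition state, and that N5-C7 would stay somewhat longer. Both contacts should remain well short of finished bonds at that point, and the alkyne should have hardly started to bend. A strongly exergonic closure of the ring should add to this, and the forecaster concluded that the transition state would sit early.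

Now for the calculation: here the level is M06-2X/def2-TZVP//B3LYP-D3(BJ)/def2-SVP in the gas phase, energies are told in free energy (low modes after Grimme, 1 atm) and a barrier is measured from the complex of the two partners, save where something else is named. Start with the frontier orbitals of the two molecules. The gap from the HOMO of partner B to the LUMO of partner A at B3LYP-D3(BJ)/def2-SVP, 5.5 eV, is smaller than the gap from the HOMO of partner A to the LUMO of partner B at B3LYP-D3(BJ)/def2-SVP, 6.0 eV. Next comes the price of getting the partners into shape for reaction. The electronic distortion energy of partner B at B3LYP-D3(BJ)/def2-SVP in the gas phase, 8.8 kcal/mol, is smaller than that of partner A, 14.8 kcal/mol. Once bent, the two partners attract each other, with an electronic interaction energy of -13.2 kcal/mol between the two distorted partners at the transition state at B3LYP-D3(BJ)/def2-SVP in the gas phase. A first figure for the climb is a 10.3 kcal/mol barrier at B3LYP-D3(BJ)/def2-SVP in the gas phase, in electronic energy, above the separated molecules. The figure that matters for the comparison is a 21.5 kcal/mol barrier at M06-2X/def2-TZVP//B3LYP-D3(BJ)/def2-SVP in the gas phase, in free energy (low modes after Grimme, 1 atm), above the complex of the two partners. The blind forecast of 24.5 kcal/mol for the barrier in free energy (low modes after Grimme, 1 atm) above the complex of the two partners at M06-2X/def2-TZVP//B3LYP-D3(BJ)/def2-SVP in the gas phase was 3.0 kcal/mol too high. Beyond the saddle point, the path ends with a reaction energy of -44.2 kcal/mol at M06-2X/def2-TZVP//B3LYP-D3(BJ)/def2-SVP in the gas phase, in free energy (low modes after Grimme, 1 atm), between the minima at the two ends of the path.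

What does the saddle point look like? The path has a single stage, and the structure at its top carries a single imaginary frequency of 448i cm-1. At the carbon end of the dipole, the optimised geometry has a C6-C3 distance of 2.24 Å at the transition state. The forecast of 2.22 Å for C6-C3 was 0.02 Å too short, which counts as a hit. At the nitrogen end, the same geometry has an N5-C7 distance of 2.40 Å. The forecast of 2.42 Å for N5-C7 was 0.02 Å too long, which counts as a hit. For comparison, the finished ring has a C6-C3 distance of 1.49 Å at the product end of the path and an N5-C7 distance of 1.44 Å.

How far have the bonds come by this point? Bond orders are Wiberg bond orders in the IAO basis and charges are IAO charges, at B3LYP-D3(BJ)/def2-SVP. Between the two molecules, partner A has given up 0.10 e of charge at the transition state, and partner B has taken up 0.10 e of charge at the transition state. Inside the partners, the computed structure keeps a C6-N1 bond order of 1.32 at the transition state, a C3-C7 bond order of 2.58 and an N1-N5 bond order of 2.28. The new contacts carry a C6-C3 bond order of 0.30 and an N5-C7 bond order of 0.22. In terms of progress, C6-C3 stands at 29% of its change in bond order, and N5-C7 stands at 20% of its change in bond order. The two forming bonds have made 24% of their change in bond order on average. The blind forecast that the transition state would be early holds: the transition state is early.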